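Problem as set: take the step `N[CH:7]([C:4](=O)O)[CH:2]1C[C:6]1=O>>N/[CH:7]=[CH:2]\C[C:6](=O)[C:4](=O)O`, in which one molecule rearranges into one molecule. How high is the barrier, and what is the reaction energy? The convention for the answer comes as its own sentence. Note that what follows is electronic energy at B3LYP-D3/TZVP in the gas phase wherever nothing else is named, with each barrier counted from the reactant as the data set optimised it on its own. The energies are the RGD1 data set's own, at B3LYP-D3/TZVP; the set assigned the saddle point to this reaction with a trained classifier and reports no path followed from it at a DFT level; bond orders and charges are ours, at B3LYP-D3(BJ)/def2-SVP on the data set's geometries. The data set lists this step in the opposite direction: the side told here as the reactant is the one that it lists as the product, and the barrier told here is counted from the data set's own energies of the saddle point and of that side.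

Solution, beginning with the drawn structures. The reactant `N[CH:7]([C:4](=O)O)[CH:2]1C[C:6]1=O` has a three-membered ring that contains the ketone carbon C6 and the ring carbon C2. C2 carries the side chain: C7, which bears the amino group and the carboxyl carbon C4. The product `N/[CH:7]=[CH:2]\C[C:6](=O)[C:4](=O)O` is an open chain. There C4 is bonded to C6, and C7 and C2 share a double bond with the amino group on C7.

Which bonds change? C4-C7 breaks. C6-C2 breaks, which opens the ring. C4-C6 forms. C7-C2 rises to a double bond. The reacting atoms are C4, C7, C2 and C6, so the transition state is a ring of four atoms. In effect the carboxyl group sits on C7 in the reactant and on C6 in the product.

What would one guess from the structures alone? The forecaster reasoned that four electrons reorganised in a cyclic array should make a single-step shift inherently costly. It thought that the amino group could help as C4-C7 stretches, and that the ring bond C6-C2 should be weak and cheap to break. The forecaster pictured C4 bridging C7 and C6 with both old bonds stretched beyond a normal single bond, and it expected the ring bond to be the more stretched of the two.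

Now the saddle point itself, geometry before energy. The calculation gives C4-C7 at 2.23 Å and C6-C2 at 1.54 Å and C4-C6 at 2.02 Å at the transition state. On the exocyclic bond: the forecast of 2.05 Å for C4-C7 came out 0.18 Å too short. On the ring bond: the forecast of 2.12 Å for C6-C2 came out 0.58 Å too long.

How far has each bond changed in bond-order terms? A definition is needed here: by bond order is meant the Wiberg bond order in the IAO basis, by charge the IAO charge, at B3LYP-D3(BJ)/def2-SVP on the data set's geometries. The calculation gives C4-C7 with a bond order of 0.28 at the transition state, C6-C2 with a bond order of 0.80 and C4-C6 with a bond order of 0.38. As shares of the change between reactant and product: C4-C7 has made 70% of its change in bond order, and C6-C2 has made 19% of its change in bond order. For the new bond, C4-C6 has made 43% of its change in bond order. Comparing with the ring bond: at the transition state, C4-C7 is further along than C6-C2, and at the transition state, C4-C6 is further along than C6-C2. The bond that becomes the double bond appears as C7-C2 with a bond order of 1.07 at the transition state. For the overall position: on average the three forming and breaking bonds stand at 44% of their change in bond order, and the transition state is central.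

Where does the charge sit on the four ring atoms? The calculation gives C4 with a charge of 0.34 e at the transition state and C6 with a charge of 0.33 e. On the other pair it gives C2 with a charge of -0.23 e and C7 with a charge of 0.07 e.

Now the energies. For the climb the calculation gives a 53.2 kcal/mol barrier in electronic energy at B3LYP-D3/TZVP in the gas phase (above the reactant as the data set optimised it on its own). On the barrier: the blind forecast of 44.0 kcal/mol for the barrier in electronic energy at B3LYP-D3/TZVP in the gas phase (above the reactant as the data set optimised it on its own) came out 9.2 kcal/mol too low. Between the two sides the calculation gives a reaction energy of -26.5 kcal/mol in electronic energy at B3LYP-D3/TZVP in the gas phase (between the molecules of the two sides, each as the data set optimised it on its own). For the way back it gives a reverse barrier of 79.7 kcal/mol in electronic energy at B3LYP-D3/TZVP in the gas phase (above the product as the data set optimised it on its own).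

Answer: a barrier of 53.2 kcal/mol in electronic energy at B3LYP-D3/TZVP in the gas phase (above the reactant as the data set optimised it on its own); a reaction energy of -26.5 kcal/mol in electronic energy at B3LYP-D3/TZVP in the gas phase (between the molecules of the two sides, each as the data set optimised it on its own).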